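Let us begin with what is drawn, the two molecules `C[N:6]([CH2:9][CH:5]=[CH2:3])[C:8](c1ccccn1)=[CH2:4]` and `C[N:6]([CH2:9][CH:5]=[CH2:3])[C:8](OC(F)(F)F)=[CH2:4]`. Both carry a methyl group and an allyl chain on N6. In that chain C9 is bonded to N6, C5 sits in the middle and C3 is the terminal carbon. N6 is also bonded to C8, and C8 carries a methylene end, C4. We draw the arrows: C4-C3 forms, N6-C9 breaks, and the reacting atoms make a ring of six atoms, here a boat. Along the way C8-N6 rises to a double bond and C4-C8 drops to a single bond, while C9-C5 rises to a double bond and C5-C3 drops to a single bond.

The one change is the group on C8, a 2-pyridyl ring in one member and a trifluoromethoxy group in the other. C8 is an end of neither the forming bond nor the breaking bond, yet it stands next to C4 and next to N6.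

From the structures the forecaster reasoned that the 2-pyridyl ring would conjugate with the C4-C8 double bond and draw density away from C4. The forecaster expected that ring to give back less stabilization at the transition state than in the reactant, and that should raise the barrier. The forecaster pictured the oxygen lone pair of the trifluoromethoxy group pushing into the same double bond. C4 would then be left richer and would be willing to bond to C3. The forecaster expected the trifluoromethoxy member to have the lower barrier, and it guessed a size for the gap.

Barriers are counted from the reactant at its lowest located minimum; unless something else is named they are given in electronic energy, in the gas phase, at ωB97M-V/def2-TZVP//B3LYP-D3(BJ)/def2-SVP. On the direction of the effect, the blind forecast that the trifluoromethoxy member would have the lower barrier holds: the barrier in electronic energy above the reactant at its lowest located minimum at ωB97M-V/def2-TZVP//B3LYP-D3(BJ)/def2-SVP in the gas phase for the trifluoromethoxy member, 40.5 kcal/mol, is lower than that for the 2-pyridyl member, 43.1 kcal/mol. The blind forecast of 3.0 kcal/mol for the gap by which the trifluoromethoxy member would lie below the other, both barriers taken in electronic energy above the reactant at its lowest located minimum at ωB97M-V/def2-TZVP//B3LYP-D3(BJ)/def2-SVP in the gas phase, came out 0.4 kcal/mol too large, which counts as a hit. Read from one member to the other, the barrier in electronic energy above the reactant at its lowest located minimum at ωB97M-V/def2-TZVP//B3LYP-D3(BJ)/def2-SVP in the gas phase of the trifluoromethoxy member lies 2.6 kcal/mol below that of the 2-pyridyl member.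

Now we look at the two transition states, with one convention on the board: bond orders are Wiberg bond orders in the IAO basis, at B3LYP-D3(BJ)/def2-SVP. The group on C8 stands next to N6. The bond to ask about next is therefore the breaking one, N6-C9.

N6-C9 at the transition state of the trifluoromethoxy member, 2.09 Å, is shorter than that bond at the transition state of the 2-pyridyl member, 2.13 Å. Now we move across the ring to the forming bond, C4-C3, and to the pair of bonds as a whole: the two members are about the same in the C4-C3 distance, the mean share of their change in bond order that the two forming and breaking bonds have made and the synchronicity, all at the transition state. Taking each member by itself, at the transition state of the 2-pyridyl member, N6-C9 is further along than C4-C3, and at the transition state of the trifluoromethoxy member, C4-C3 is less advanced than N6-C9. Along the path, the transition state is central in both members.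

Where does each step end? The reaction energy in electronic energy between the separate, relaxed molecules of the two sides at ωB97M-V/def2-TZVP//B3LYP-D3(BJ)/def2-SVP in the gas phase for the trifluoromethoxy member, -13.2 kcal/mol, is lower than that for the 2-pyridyl member, -10.2 kcal/mol.

One last look at the two barriers, on the geometries as they stand: the barrier in electronic energy above the reactant at its lowest located minimum at B3LYP-D3(BJ)/def2-SVP in the gas phase for the 2-pyridyl member, 37.0 kcal/mol, and that for the trifluoromethoxy member, 36.6 kcal/mol, are about the same.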